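Bonds first, from this drawing: `[Pd+:5]<-1(<-[P:1](C)(CC[P:3]1(C)C)C)[CH2:2][CH2:6]c1cccc2c(-c3ccc(cc3)O)nn(c12)C1CCCC1>>[PdH+:5]<-1<-2(<-[CH:6](c3cccc4c3n(C3CCCC3)nc4-c3ccc(O)cc3)=[CH2:2]2)<-[P:1](C)(C)CC[P:3]1(C)C`. As drawn, Pd5-H6 forms, and C6-H6 breaks; C6 joins Pd5 as part of the bound alkene. What happens here is the loss of a beta hydrogen from a cationic palladium alkyl to the metal. Arrows mark ligand atoms that lend electrons to the metal, and arrows from neighbouring carbons stand for one side-on hold. In the starting complex Pd5 carries bis(dimethylphosphino)ethane. C2 is a methylene tied to the metal, and its neighbour C6 is a methylene carrying the indazole through the benzo ring, at the carbon beside the ring fusion on the side of the nitrogen with the cyclopentyl group. The carbon at the far end of the indazole holds a hydroxyphenyl group. At the start H6 and C6 are held by Pd5 in an agostic contact, which the drawing omits. The complex carries a single positive charge, and no counterion was included. On Pd5, C2 lies opposite P1 at the start and the former H6 opposite P3 at the end, and no rearranged form was examined. The origin of both energies and geometries is a neural network potential, OrbMol v2.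

A blind forecaster got the drawing, the type of step and a note on the start, and no number. It reasoned that the start was already primed, with H6 leaning on Pd5, much of the weakening of its bond to C6 paid for, and only a short slide onto the metal left to do. It added that an electron-poor cationic palladium made that slide easy and that no ligand had to leave, as the site next to C2 was already taken by the agostic hold, and it settled on a small barrier. It then weighed the end: the strongly donating chelate with its fixed bite gave the new hydride opposite P3 no special comfort and held the alkene opposite P1 only moderately, which tended to leave an alkene hydride a little above an agostic alkyl. The aryl group on C6 won some of that back, it thought, as the new double bond could conjugate with the indazole and the benzylic hydrogen was readily given up, while the bulky ring system crowded the side-on alkene. It came down on a mildly uphill step. From that it placed the saddle point somewhat late, with H6 almost at its final hydride distance from Pd5 and the bond to C6 well broken.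

On to the calculation, energies first. OrbMol v2 approximates ωB97M-V/def2-TZVPD; a small network taught at that level on like steps corrected the electronic energies. Zero-point energy is not part of the electronic energies, while a hydrogen moves in this step. Gas-phase electronic energy is meant, measured from the starting minimum. The step takes a climb of 6.6 kcal/mol to the saddle point. The barrier rests on a single initial conformer. The guess for the barrier, 6.0 kcal/mol, came out 0.6 kcal/mol too low. The second minimum sits 4.3 kcal/mol above the first. On end minus start the forecaster said 3.5 kcal/mol, which is 0.8 kcal/mol too low. In one direction, forward or back, the barrier is near the error of the method.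

Now the geometry: where does H6 sit at the transition state? C6-H6 goes from 1.17 Å at the start to 1.73 Å in the transition state. The guess for C6-H6 in the transition structure, 1.60 Å, was 0.13 Å too short. Pd5-H6 is 1.60 Å at the transition state and 1.58 Å at the end. On Pd5-H6 at the transition state the forecaster named 1.62 Å, which is 0.02 Å too long. Next come the carbons around the metal. Pd5-C6 is 2.38 Å at the start and 2.32 Å at the transition state. Pd5-C2 moves from 2.03 Å at the start to 2.15 Å in the transition structure and to 2.28 Å at the end. C2-C6 goes from 1.50 Å at the start to 1.41 Å in the transition state and to 1.37 Å at the end. Last, the chelate. Pd5-P1 is 2.36 Å at the start, 2.29 Å at the transition state and 2.24 Å at the end. At the saddle point Pd5-P3 measures 2.32 Å; it is 2.24 Å at the start and 2.35 Å at the end. The angle P1-Pd5-H6 passes from 93° at the saddle to 80° at the end.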